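As drawn in `N=[C:5]=[NH:9].CC(C)[CH:8]([OH:7])[CH3:3]>>[H]/N=[C:5](\[NH2:9])[CH3:3].CC(C)[CH:8]=[O:7]`, C8 of the secondary alcohol bears the hydroxyl oxygen O7, the methyl carbon C3, an isopropyl group and one hydrogen, while C5 of the carbodiimide stands between N9 and an unlabelled nitrogen, joined to each by a double bond. Both molecules are drawn neutral and open-chain, and the step between them changes bonds at six atoms. Steps of two public data sets, computed anew, with the same pattern of forming, breaking and order-changing bonds between the same elements make up its class.

The carbodiimide is the parent compound: each nitrogen bears one hydrogen, no carbon substituent stands on either nitrogen, and C5 bears no hydrogen. On the alcohol side, H7 sits on O7 as the hydroxyl hydrogen, and C3 carries three hydrogens and is bonded to no other carbon than C8. The isopropyl group and the hydrogen on C8 are bystanders as drawn, and so is the unlabelled nitrogen, whose double bond to C5 stands on both sides of the arrow.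

In the step, the methyl carbon C3 passes from C8 to C5, and H7 passes from O7 to N9. C3-C5 forms and N9-H7 forms; C8-C3 breaks and O7-H7 breaks. C8-O7 rises to a double bond, and C5-N9 drops to a single bond. At the saddle point the reacting atoms form a ring of six atoms, running C3, C5, N9, H7, O7, C8 and back to C3. New in the products are an amidine, whose C5 now bears the methyl group, and an aldehyde, whose C8 now bears only the isopropyl group and its hydrogen besides O7; N9 now bears two hydrogens, and O7 bears none.

Barriers from the separated molecules, in electronic energy, in the gas phase, on geometries optimised at B3LYP-D3(BJ)/def2-SVP. From M06-2X/def2-TZVP to ωB97M-V/def2-TZVP this step's barrier goes from 72.0 kcal/mol to 72.7 kcal/mol: by +0.7 kcal/mol. Over 130 steps of the class, computed alike, that change has a median of +0.6 kcal/mol; its middle eight tenths run from -0.6 kcal/mol to +1.4 kcal/mol: this step lies inside that span. A next step of this class computed alike: its barrier at M06-2X/def2-TZVP plus the class's median, give or take 1.2 kcal/mol, is what to expect at ωB97M-V/def2-TZVP: it held in eight of ten or more of these steps. For this step the sum is 72.6 kcal/mol and the barrier at ωB97M-V/def2-TZVP 72.7 kcal/mol: 0.1 kcal/mol apart, within the allowance; without the median added the miss is 0.7 kcal/mol; this step is itself among the 130 steps counted.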